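In `C[C:6]#[N+:7][CH2-:5].O=[N+]([O-])/[CH:2]=[CH:3]/C1CC1>>C[C:6]1=[N:7][CH2:5][C@H:2]([N+](=O)[O-])[C@H:3]1C1CC1`, a methyl group sits on C6, a nitro group on C2 and a cyclopropyl group on C3, while C5 is a methylene end with no substituent beyond its two hydrogens. The step drawn here, read from left to right, is a 1,3-dipolar cycloaddition of a nitrile ylide to an alkene.

The nitrile ylide `C[C:6]#[N+:7][CH2-:5]` has its reacting chain in the order C6, N7, C5. C6 is drawn with a triple bond to N7, which carries a formal positive charge. A single bond joins N7 to C5, which carries a formal negative charge. The alkene `O=[N+]([O-])/[CH:2]=[CH:3]/C1CC1` is a nitroalkene with a trans double bond between C2 and C3 as drawn. Each of these two carbons bears one hydrogen. C2 is bonded to the nitrogen of the nitro group, and C3 is bonded to a carbon of the three-membered cyclopropyl ring. The nitro group and the cyclopropyl ring are drawn unchanged on both sides of the reaction.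

Two bonds form. C6-C3 joins the methyl-bearing end of the ylide to the cyclopropyl-bearing alkene carbon, and C5-C2 joins the methylene end to the nitro-bearing alkene carbon. C3-C2 drops to a single bond. The new ring in `C[C:6]1=[N:7][CH2:5][C@H:2]([N+](=O)[O-])[C@H:3]1C1CC1` has five members, C6, N7, C5, C2 and C3, and holds one double bond, drawn between C6 and N7. C2 and C3 are now stereocentres, each with its hydrogen and its original substituent.

Both barriers are electronic energies in the gas phase, counted from the complex of the two partners, on geometries from B3LYP-D3(BJ)/def2-SVP. From the separated molecules this step's barrier at B3LYP-D3(BJ)/def2-SVP reads -4.4 kcal/mol: the minus sign means that the saddle point lies below them; they first bind to a complex 8.6 kcal/mol below them, and from that complex the barriers here are counted. One caution: in a basis of this size each partner borrows the other's basis functions once the two are close, which lowers the complex and the transition state by a few kcal/mol against the separated molecules (basis-set superposition). Between B3LYP-D3(BJ)/def2-SVP and B3LYP-D3(BJ)/def2-TZVP this step's barrier moves by -0.2 kcal/mol: from 4.2 kcal/mol to 4.0 kcal/mol. For that change the class's median is +0.3 kcal/mol over 193 steps computed alike; eight of ten lie between -0.3 kcal/mol and +0.7 kcal/mol; this step lies inside that span. Between B3LYP-D3(BJ)/def2-SVP and B3LYP-D3(BJ)/def2-TZVP the class's median move is small, +0.3 kcal/mol: on a next step of this class computed alike it is the allowance that counts: 0.6 kcal/mol around the barrier at B3LYP-D3(BJ)/def2-SVP with the median added, as in eight of ten or more of these steps. This step's own sum, 4.5 kcal/mol, misses its barrier at B3LYP-D3(BJ)/def2-TZVP by 0.5 kcal/mol: within the allowance; without the median added the miss is 0.2 kcal/mol; this step is itself among the 193 steps counted.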